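`O=[C:9]1[O:6][C@@H:1]2[CH:5]=[CH:4][C@@:7]1(F)[CH:2]=[CH:10]2>>O=[C:9]=[O:6].F[c:7]1[cH:4][cH:5][cH:1][cH:10][cH:2]1`

`O=[C:9]1[O:6][C@@H:1]2[CH:5]=[CH:4][C@@:7]1(F)[CH:2]=[C:10]2c1ccco1>>O=[C:9]=[O:6].F[c:7]1[cH:4][cH:5][cH:1][c:10](-c2ccco2)[cH:2]1`

The two reactions drawn here belong to one class: read from left to right, each is a retro-Diels-Alder loss of carbon dioxide from the bicyclic adduct of a 2-pyrone and an alkyne.

The single change between the two structures stands on C10, which carries a hydrogen atom in the hydrogen member and, in the 2-furyl member, a 2-furyl group bonded through the furan carbon next to its ring oxygen. Each reactant is a bicycle with bridgeheads C1 and C7, linked by three bridges of two atoms each: the lactone unit O6-C9, whose C9 bears the carbonyl oxygen, and the alkene units C4-C5 and C2-C10. Fluorine sits on bridgehead C7, and a hydrogen atom sits on bridgehead C1. In both reactions two bonds break, C7-C9 and C1-O6, and no bond forms between atoms that were unbonded. O6-C9 rises to a double bond. In the carbocycle through C1, C5, C4, C7, C2 and C10, the bonds C7-C4, C7-C2, C5-C1 and C1-C10 gain double-bond character, and the drawn double bonds C4-C5 and C2-C10 become bonds of a benzene ring. The changed group sits on C10, whose own bonds to its neighbours stay in place, next to C1, one end of the C1-O6 bond that breaks. Both reactions give carbon dioxide. The second product is fluorobenzene from the hydrogen member and, from the 2-furyl member, a fluorobenzene with the 2-furyl group meta to fluorine.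

A barrier means, for both members, the height above the reactant at its lowest located minimum; no structure is optimised anew for the other kind of energy: geometries and harmonic frequencies are those of B3LYP-D3(BJ)/def2-SVP; gaps of 1.0 kcal/mol or less are left uncalled; every barrier below is computed at B3LYP-D3(BJ)/def2-SVP in the gas phase; for the free energies every molecule counts as an ideal gas at 1 atm and 298.15 K. In electronic energy one finds a barrier of 13.1 kcal/mol for the hydrogen member and of 15.0 kcal/mol for the 2-furyl member; between the two lies a gap of 1.9 kcal/mol, the hydrogen member being the lower. The hydrogen member's barrier stands at 11.4 kcal/mol and the 2-furyl member's at 12.9 kcal/mol in free energy, a gap of 1.5 kcal/mol with the hydrogen member as the lower. The change from electronic energy to free energy moves the hydrogen member's barrier by -1.7 kcal/mol and the 2-furyl member's by -2.1 kcal/mol: the gap (the 2-furyl member's barrier less the hydrogen member's) goes from +1.9 kcal/mol to +1.5 kcal/mol and so moves by 0.4 kcal/mol. Over 329 counted pairs, made of 247 reactions of this class, the sizes of the moves have these medians: 1.9 kcal/mol for a barrier, 0.2 kcal/mol for a gap; for eight of ten gaps the move is 0.4 kcal/mol or less; of the 129 pairs whose gap is called in electronic energy, the order in free energy is the same in 103, the reverse in none and too close to call in 26; the class's count takes in this pair too. Turning to a further pair of the class, the gap in free energy is usually found within 0.4 kcal/mol of the gap in electronic energy; a barrier by itself moves by 1.9 kcal/mol in the median, at least twice as far as a gap (0.2 kcal/mol); none of these numbers says how accurate the harmonic treatment is. Worked on this pair: a move of 0.4 kcal/mol, within the allowance of 0.4 kcal/mol; the order of the two holds, with the hydrogen member the lower in electronic energy as in free energy.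

How often such an estimate holds was counted on some computed cases of the class; for further cases it may hold less often.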